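In `C[N+:4](=[CH2:1])[CH-:9]/[CH:8]=[C:2](/c1cccc(F)c1)[CH3:5]>>C[N:4]([CH3:1])/[CH:9]=[CH:8]\[C:2](c1cccc(F)c1)=[CH2:5]`, the bond H5-C1 forms and the bond H5-C5 breaks. The step drawn here, read from left to right, is a [1,6] shift of hydrogen from a methyl group, cis to the dipole on the far carbon of the vinyl group, to the methylene end of a vinyl azomethine ylide, giving an N-methyl-1-aminodiene. In the drawing, C5 is the methyl carbon on C2, and C2 also carries a phenyl ring with a fluorine atom in the meta position. C2 is doubly bonded to C8, and C8 is joined to C9, the carbon with the formal negative charge. C9 is bonded to the formally cationic N4, which bears a methyl group and the methylene carbon C1. The chain C5, C2, C8, C9, N4, C1 thus links the two carbons that exchange H5. The drawn structures also demand a shift along this chain: C5-C2 rises to a double bond, C2-C8 drops to a single bond, C8-C9 rises to a double bond and N4-C1 drops to a single bond. The product carries no formal charge.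

Do these changes belong to a single event along the path? Where does H5 stand at the saddle point, and how far have the bonds of the chain moved with it? Does the moving hydrogen carry charge? How high is the climb, and where does the step end?

Along the path the bonds change in one stage. The end points of the path have an H5-C5 distance of 1.12 Å at the reactant end of the path and an H5-C1 distance of 1.11 Å at the product end of the path. The optimised saddle structure has H5-C1 at 1.51 Å and H5-C5 at 1.28 Å at the transition state. By bond order is meant the Wiberg bond order in the IAO basis, by charge the IAO charge, at B3LYP-D3(BJ)/def2-SVP. In these terms, H5-C1 has made 33% of its change in bond order at the transition state, and H5-C5 has made 35% of its change in bond order. Set side by side, H5-C5 and H5-C1 are about equally far along at the transition state. The transition state is early. Around C2, the same structure has a bond order of 1.25 for C5-C2 at the transition state and a bond order of 1.38 for C2-C8. Toward the nitrogen, it has a bond order of 1.45 for C8-C9 and a bond order of 1.23 for N4-C1.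

For the charge on the moving atom, the calculation has H5 with a charge of 0.13 e at the reactant end of the path and H5 with a charge of 0.14 e at the transition state. At the methyl end stands C5 with a charge of -0.39 e at the reactant end of the path, beside C5 with a charge of -0.37 e at the transition state. At the methylene end stands C1 with a charge of -0.31 e at the reactant end of the path, beside C1 with a charge of -0.29 e at the transition state.

The energy comes next. Unless something else is named, an energy here is an electronic energy at PBE0-D3(BJ)/def2-TZVP on geometries from B3LYP-D3(BJ)/def2-SVP in the gas phase and a barrier is counted from the minimum at the reactant end of the path. The climb to the saddle point comes out as a 3.3 kcal/mol barrier in electronic energy above the minimum at the reactant end of the path at PBE0-D3(BJ)/def2-TZVP//B3LYP-D3(BJ)/def2-SVP in the gas phase. The step ends with a reaction energy that comes to -19.8 kcal/mol in electronic energy between the minima at the two ends of the path at PBE0-D3(BJ)/def2-TZVP//B3LYP-D3(BJ)/def2-SVP in the gas phase.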